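The task is to trace the step `C[Si](C)(C)O/[C:9](=[CH:3]/[C:7](C)=[O:8])[CH3:2]>>C[Si](C)(C)O[C:9](/[CH:3]=[C:7](/C)[OH:8])=[CH2:2]` along its path from the reactant end to the product end, and to state where its transition state lies and how high its barrier stands.

H2-O8 has to form and H2-C2 has to break, in the same step. In the drawing, H2 is one of the three hydrogens of the methyl carbon C2, and C2 is bonded to C9. C9 also carries the trimethylsilyloxy group and is joined by a double bond to C3. C3 is bonded to C7, which carries a methyl group of its own and the carbonyl oxygen O8. The atoms C2, C9, C3, C7 and O8 thus make up a chain of five atoms, with H2 leaving one end of it and arriving at the other.

The right-hand side of the drawing shows further changes. There C2-C9 rises to a double bond, C9-C3 drops to a single bond, C3-C7 rises to a double bond and C7-O8 drops to a single bond. The trimethylsilyloxy group stays on C9, and O8 becomes the oxygen of a hydroxyl group on C7.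

The step drawn here, read from left to right, is a [1,5] sigmatropic shift of hydrogen from a methyl group, cis to the carbonyl group, to the oxygen of an enone or enal, giving a dienol.

What the calculation adds is the energy and the state of the bonds along the way. For the energies, the setting, unless another is named: electronic energy, B3LYP-D3(BJ)/def2-SVP, the gas phase, with a barrier measured from the minimum at the reactant end of the path. For the bonds, the charges are IAO charges and the bond orders are of Wiberg's kind, in the IAO basis. The path runs in one stage.

The atoms to watch are H2, C2 and O8. 6% into the stretch of the path in which the bonds change, the electronic energy at B3LYP-D3(BJ)/def2-SVP in the gas phase stands at 9.0 kcal/mol above the minimum at the reactant end of the path; H2-O8 is 1.85 Å long (bond order 0.05), H2-C2 is 1.10 Å long (0.88).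

Where does the transition state lie? The transition state comes at 48% of the stretch of the path in which the bonds change.

How high does it stand? The calculation gives a 26.2 kcal/mol barrier at B3LYP-D3(BJ)/def2-SVP in the gas phase, in electronic energy, above the minimum at the reactant end of the path. Beside it stands a 28.4 kcal/mol barrier at ωB97M-V/def2-TZVP//B3LYP-D3(BJ)/def2-SVP in the gas phase, in electronic energy, above the minimum at the reactant end of the path.

How far have the bonds to H2 changed by then? At the transition state the two forming and breaking bonds stand, on average, at 55% of their change in bond order; under 40% counts as early and over 60% as late, so it is central; the per cent of the stretch measures something else, the place on the way.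

At the transition state the bonds to read are H2-O8 and H2-C2. 48% into the stretch of the path in which the bonds change, the electronic energy at B3LYP-D3(BJ)/def2-SVP in the gas phase stands at 26.2 kcal/mol above the minimum at the reactant end of the path; H2-O8 is 1.23 Å long (bond order 0.43), H2-C2 is 1.42 Å long (0.42). The path goes on beyond the point at 48% of that stretch: the energy there is still 12.5 kcal/mol above the minimum at the product end of the path. The step carries a 13.7 kcal/mol reaction energy at B3LYP-D3(BJ)/def2-SVP in the gas phase, in electronic energy, between the minima at the two ends of the path.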